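At the reactant end of the path, before any bond has started to change, the molecule is an open chain, `CCO[C:1](=[CH2:8])[N-:4][N+:7]#[C:6]C`, and the step as drawn is `CCO[C:1](=[CH2:8])[N-:4][N+:7]#[C:6]C>>CCO[C:1]1=[N:4][N:7]=[C:6](C)[CH2:8]1`. The step drawn here, read from left to right, is a 1,5-electrocyclisation of an N-vinyl nitrile imine.

Read along its chain, the reactant begins at C8, a methylene end with two hydrogens, joined by a double bond to C1. C1 carries an ethoxy group through its oxygen, and its remaining single bond goes to N4. N4 has a formal negative charge and no substituent; it is bonded to N7, which has a formal positive charge and no substituent either. N7 is joined by a triple bond to C6, and C6 carries a methyl group. The five atoms that take part therefore run C8, C1, N4, N7, C6, with C8 and C6 as the two unconnected ends of the sequence.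

The product is `CCO[C:1]1=[N:4][N:7]=[C:6](C)[CH2:8]1`, a neutral molecule with a five-membered ring made of C1, N4, N7, C6 and C8. One bond forms and none breaks. C6-C8 is the new bond, and it closes the ring by joining the methylene end to the carbon that carries the methyl group. N4-C1 rises to a double bond. C1-C8 drops to a single bond. C6-N7 is drawn as a triple bond on the left of the arrow and as a double bond on the right. N4-N7 is drawn as a single bond on both sides. Both formal charges are gone from the drawn product.

The groups stay where they were. The ethoxy group remains on C1, which is now a ring carbon doubly bonded to N4. The methyl group remains on C6, which is now a ring carbon doubly bonded to N7. C8 keeps both of its hydrogens and now stands in the ring as a methylene between C1 and C6, and no hydrogen moves anywhere in the step.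

At B3LYP-D3(BJ)/def2-SVP in the gas phase: electronic energies, counted from the minimum at the reactant end of the path; a bond's progress is the share made of its change in Wiberg bond order between the path's two ends. 14.0 kcal/mol up to the saddle point, -45.0 kcal/mol from end to end of the path. The saddle point has C6-C8 at 2.49 Å (bond order 0.29). There the forming bond has come 24% of its way; in its class, 104 steps computed alike, the median is 26% and eight of ten lie between 25% and 28%: this step lies at the lower edge of that span, within a point of its end. Cut in two at their median reaction energy, -39.9 kcal/mol, these steps stand so: the more downhill half has its saddle points at a median of 26%, the other half at 27%: within a point of each other: in this class the two halves do not part; this step is of the more downhill half. Its class beside two others computed alike, in the order of their median reaction energies; each gives that median and the median of how far the bonds have come at the saddle points: this step's own class, 104 steps: -39.9 kcal/mol, 26%; 136 steps of the kind a [4+2] cycloaddition of an alpha-oxoketene with a carbonyl compound to a 1,3-dioxin-4-one: -22.6 kcal/mol, 24%; 50 steps of the kind a 1,2-shift of silicon from carbon to oxygen in an acylsilane: +32.5 kcal/mol, 56%. Within 2 points of the median of this step's class: there lie eight of ten or more of its steps, and so much a next step of the class has to allow for. With the geometries unchanged, a better level, ωB97M-V/def2-TZVP, gives this step a reaction energy of -55.7 kcal/mol. At ωB97M-V/def2-TZVP the median reaction energy for this step's class would be about -51 kcal/mol in place of -39.9 kcal/mol.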